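Let us begin with the groups on and next to the reacting atoms, all of them here on the board: `[F:2][C:8][F:6].COc1ccc(C(C)(C)[C:7]#[CH:9])cc1>>COc1ccc(C(C)(C)[C:7]2=[CH:9][C@:8]2([F:2])[F:6])cc1`. C8 carries two fluorine atoms, F2 and F6, and nothing else. C9 is the end of the alkyne and bears one hydrogen. C7 is the inner alkyne carbon, and its neighbour is a quaternary carbon with two methyl groups and a benzene ring, whose para position holds a methoxy group. All of these groups are still there on the right: F2 and F6 stay on C8, the hydrogen stays on C9, and the quaternary carbon stays on C7. Two bonds form, C8-C9 and C8-C7, and C7, C8 and C9 close a three-membered ring. C7 and C9 are joined by a triple bond on the left and by a double bond on the right. The step drawn here, read from left to right, is an addition of a singlet carbene to an alkyne (a cyclopropene forms).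

The saddle point of this step and the minima on both sides were optimised at B3LYP-D3(BJ)/def2-SVP in the gas phase, and every other level we look at today is a single point on those geometries. So we have two things to ask. How high is the barrier, and how large is the reaction energy? And how far do these numbers differ from one level to the next?

Unless something else is named, an energy here is an electronic energy at B3LYP-D3(BJ)/def2-SVP in the gas phase, and a barrier is counted from the separated molecules. For this pair the calculation finds a 5.8 kcal/mol barrier in electronic energy above the separated molecules at B3LYP-D3(BJ)/def2-SVP in the gas phase. On the product side we write down a reaction energy in electronic energy between the separate, relaxed molecules of the two sides at B3LYP-D3(BJ)/def2-SVP in the gas phase that comes to -58.7 kcal/mol.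

Now we take one change at a time. We hold the functional and change the basis set. What barrier stands there? On the same geometries the calculation gives an 8.6 kcal/mol barrier in electronic energy above the separated molecules at B3LYP-D3(BJ)/def2-TZVP//B3LYP-D3(BJ)/def2-SVP in the gas phase. For the two sides we note a reaction energy in electronic energy between the separate, relaxed molecules of the two sides at B3LYP-D3(BJ)/def2-TZVP//B3LYP-D3(BJ)/def2-SVP in the gas phase that comes to -50.2 kcal/mol. Set against B3LYP-D3(BJ)/def2-SVP, B3LYP-D3(BJ)/def2-TZVP//B3LYP-D3(BJ)/def2-SVP raises the barrier, counted from the separated molecules, by 2.8 kcal/mol, both in electronic energy in the gas phase.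

Next we hold that basis set and change the functional. What do we find for the saddle point now? We write a 6.2 kcal/mol barrier in electronic energy above the separated molecules at PBE0-D3(BJ)/def2-TZVP//B3LYP-D3(BJ)/def2-SVP in the gas phase. Beside it goes a reaction energy in electronic energy between the separate, relaxed molecules of the two sides at PBE0-D3(BJ)/def2-TZVP//B3LYP-D3(BJ)/def2-SVP in the gas phase that comes to -60.6 kcal/mol. Set against B3LYP-D3(BJ)/def2-SVP, PBE0-D3(BJ)/def2-TZVP//B3LYP-D3(BJ)/def2-SVP moves the barrier, counted from the separated molecules, by 0.4 kcal/mol, which counts as about the same, both in electronic energy in the gas phase.

One more functional on that basis set remains. What are its two numbers? On those geometries we find a 12.3 kcal/mol barrier in electronic energy above the separated molecules at ωB97M-V/def2-TZVP//B3LYP-D3(BJ)/def2-SVP in the gas phase. Next to that we write a reaction energy in electronic energy between the separate, relaxed molecules of the two sides at ωB97M-V/def2-TZVP//B3LYP-D3(BJ)/def2-SVP in the gas phase that comes to -51.2 kcal/mol. Set against B3LYP-D3(BJ)/def2-SVP, ωB97M-V/def2-TZVP//B3LYP-D3(BJ)/def2-SVP raises the barrier, counted from the separated molecules, by 6.5 kcal/mol, both in electronic energy in the gas phase.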